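The two bonds to break in `O=[C:8]1[CH2:5][C@@H:4](c2ccccn2)[CH2:9]1>>O=[C:8]=[CH2:5].c1ccc([CH:4]=[CH2:9])nc1` are C5-C4 and C9-C8, while C5-C8 rises to a double bond and C4-C9 rises to a double bond. As drawn, from left to right, this step is a [2+2] cycloreversion of a cyclobutanone to a ketene and an alkene. The reactant, drawn with its labels as `O=[C:8]1[CH2:5][C@@H:4](c2ccccn2)[CH2:9]1`, has C8 as its carbonyl carbon, bonded to the oxygen and to the methylene carbons C5 and C9. C4 completes the ring: it is bonded to C5 and to C9, carries one hydrogen and bears the pyridine ring, attached through the carbon next to the pyridine nitrogen. The bond C5-C4 joins this substituted carbon to a methylene carbon, and the bond C9-C8 joins the other methylene carbon to the carbonyl carbon. On the product side stand two separate molecules. The ketene `O=[C:8]=[CH2:5]` is built from C8 and C5: C8 carries double bonds to the oxygen and to C5, and C5 carries two hydrogens. The alkene `c1ccc([CH:4]=[CH2:9])nc1` is built from C4 and C9: C4 is its substituted end, with one hydrogen and the pyridine ring, and C9 is a methylene end. The geometries come from B3LYP-D3(BJ)/def2-SVP and stay the same at both levels; a reaction energy is the difference between the separate, relaxed molecules of the two sides; the energies are electronic, in the gas phase. This step's reaction energy reads 23.8 kcal/mol at M06-2X/def2-TZVP and 26.4 kcal/mol at ωB97M-V/def2-TZVP: the reaction energy shifts by +2.6 kcal/mol. For this class (53 counted steps), the median shift is +2.3 kcal/mol, with eight of ten between +2.0 kcal/mol and +2.7 kcal/mol; this step, one of those counted, lies inside that span. Given a further step of the class, the estimate of the reaction energy at ωB97M-V/def2-TZVP is the value at M06-2X/def2-TZVP plus 2.3 kcal/mol, with a margin of 0.4 kcal/mol, that span's farthest reach from its median; the margin is on the shift between the two levels alone, not on how accurate either level is. Worked on this step, 23.8 kcal/mol plus 2.3 kcal/mol makes 26.1 kcal/mol; the value computed at ωB97M-V/def2-TZVP is 26.4 kcal/mol; the difference, 0.3 kcal/mol, is inside the margin.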